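In `CC(C)(C)O[C:2]([S:3][CH2:6][CH:7]=[CH2:4])=[CH2:5]` the carbon C2 carries three things: a tert-butoxy group through oxygen, the sulfur S3, and a double bond to the terminal methylene C5. On the other side of S3 hangs an allyl group, with the methylene C6 on sulfur, the middle carbon C7, and the terminal methylene C4. The product `CC(C)(C)O[C:2](=[S:3])[CH2:5][CH2:4][CH:7]=[CH2:6]` has the same atoms joined differently. The new bond C5-C4 forms, and S3-C6 breaks. As drawn, C2-S3 rises to a double bond and C6-C7 rises to a double bond, while C5-C2 drops to a single bond and C7-C4 drops to a single bond. The reacting atoms C2, S3, C6, C7, C4 and C5 form a ring of six atoms at the transition state, and the shape studied is the chair.

What would one expect from these structures alone? The forecaster reasoned that the alkoxy group on C2 donates into the vinyl unit and supports the developing thiocarbonyl, so that the barrier should come out below that of an unsubstituted allyl vinyl sulfide. The forecaster argued that sulfur makes long, weak bonds and carries partial charge well, so that S3-C6 should give way easily and change before C5-C4. The forecaster thought that a strong carbon-carbon bond replaces a weak carbon-sulfur bond, so that the step should release energy and the transition state should be early. The forecaster pictured a pericyclic event with a single saddle point, and it expected the path to run in one stage.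

Two conventions are needed for the walk along the path: bond orders are Wiberg bond orders in the IAO basis and charges are IAO charges, and energies are given in electronic energy at B3LYP-D3(BJ)/def2-SVP in the gas phase, unless something else is named, and a barrier is counted from the minimum at the reactant end of the path. The place to look on the way up is the pair of ring contacts, the gap from C5 to C4 and the link from S3 to C6. There, 24% into the stretch of the path in which the bonds change, the electronic energy at B3LYP-D3(BJ)/def2-SVP in the gas phase stands at 11.9 kcal/mol above the minimum at the reactant end of the path; C5-C4 is 2.49 Å long (bond order 0.13), S3-C6 is 2.07 Å long (0.76). The next question is where the top of the path lies, and the calculation answers that the transition state comes at 45% of the stretch of the path in which the bonds change. On that position, the blind forecast that the transition state would be early does not hold: judged by how far the bond changes have come, the transition state is central. The height of the top comes out as a 16.4 kcal/mol barrier in electronic energy above the minimum at the reactant end of the path at B3LYP-D3(BJ)/def2-SVP in the gas phase. A single-point energy on the same geometries yields a 23.0 kcal/mol barrier in electronic energy above the minimum at the reactant end of the path at ωB97M-V/def2-TZVP//B3LYP-D3(BJ)/def2-SVP in the gas phase. As for the height, the blind forecast of 25.0 kcal/mol for the barrier in electronic energy above the minimum at the reactant end of the path at B3LYP-D3(BJ)/def2-SVP in the gas phase came out 8.6 kcal/mol too high.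

How do the two ring bonds share the stretch? In the calculation, S3-C6 reaches half of its change at 47% of the stretch of the path in which the bonds change, and C5-C4 reaches half of its change at 54% of that stretch. Now the sequence. The blind forecast that S3-C6 would change before C5-C4 along the path has the numbers leaning for it: they put S3-C6 ahead, though not by enough on every measure for a firm call. Beyond the top the same two contacts are worth a second look, together with the energy. At that stage, 75% into the stretch of the path in which the bonds change, the electronic energy at B3LYP-D3(BJ)/def2-SVP in the gas phase stands at 3.5 kcal/mol above the minimum at the reactant end of the path; C5-C4 is 1.79 Å long (bond order 0.81), S3-C6 is 2.53 Å long (0.16). What remains is the number of stages. The blind forecast that the path would run in one stage holds: the path runs in one stage.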